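You asked how the ring with the methyl groups gets past its neighbour, and the answer starts with the groups beside the moving bond in `CCCNC(=O)c1n[n:3][c:10]2c(cc[cH:4][c:7]2-[c:2]2[c:5]([CH3:8])ccc[c:9]2[CH3:6])c1N`. around C7-C2, C4 bears a hydrogen, C10 belongs to a fused ring, C9 bears a methyl group and C5 bears a methyl group. C7 belongs to the fused ring system and C2 to the ring with the methyl groups. Each methyl group carries a hydrogen to follow, H6 on the one at C9 and H8 on the one at C5. On the other ring, N3 is bonded to C10, and H4 sits on C4. The propyl amide and the amino group lie on the far ring of the fused system, away from C7-C2. The step is a turn about the bond between two aromatic rings, through the plane. The drawing leaves several things open. Which atoms meet as the rings pass? How tight do the contacts become on each side? Does the bond between the rings give way, and do its angles open? What does the passage cost in energy, and do the ends differ? The numbers come from OrbMol v2, a neural network potential. Take the shape first, following the rings through the turn. The angle between the two ring planes moves from about 80° through 10° at the transition state to about 80°. At the transition state C10 faces C9 and C4 faces C5, and at the transition state the dihedral angle C10-C7-C2-C5 comes to 174°. Now read the passage atom by atom. Where C10 passes C9, N3···H6 closes to 2.35 Å at the transition state. Where C4 passes C5, the nearest approach is H4···H8 at 1.95 Å. The framework answers as well. C7-C2 goes from 1.49 Å in the form it leaves to 1.51 Å at the transition state and to 1.49 Å in the form it reaches. At the transition state the angle C4-C7-C2 comes to 118°; it is 121° in the form it leaves and 121° in the form it reaches. One ring bears like groups on both sides of the axis, so a turn in the opposite sense brings the same kinds of group together. Now turn to the energies. Read electronic energy, gas phase, counted from the start, where nothing else is named. The turn takes a climb of 34.1 kcal/mol in electronic energy to the saddle point, and the same path comes to 36.8 kcal/mol as a free energy barrier after Grimme. Only one starting conformer was followed. 0.1 kcal/mol in electronic energy parts the two ends, which count as level. Counted in free energy, end minus start is 0.0 kcal/mol. The start and the end are drawn alike, and the turn carries one form into the other. The potential learned from ωB97M-V/def2-TZVPD.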